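`CO[C:3](=[O:6])[N-:7][N+:9]#[C:8]c1cccc(Cl)c1`

Which bonds have to be made and broken among C8, O6, C3, N7 and N9 in `CO[C:3](=[O:6])[N-:7][N+:9]#[C:8]c1cccc(Cl)c1>>CO[c:3]1[o:6][c:8](-c2cccc(Cl)c2)[n:9][n:7]1`?

As drawn, from left to right, this step is a ring closure of an N-acyl nitrile imine to a 1,3,4-oxadiazole. The ring closes through the carbonyl oxygen of the alkoxycarbonyl group on nitrogen, not through that group's alkoxy oxygen.

What do you start from? The reactant, `CO[C:3](=[O:6])[N-:7][N+:9]#[C:8]c1cccc(Cl)c1`, is an open chain, neutral overall, with two formal charges: N7 carries the negative one and N9 the positive one. N9 is triply bonded to C8, and C8 carries a phenyl ring with chlorine in the meta position. N7 is also bonded to C3, the carbon of the alkoxycarbonyl group; C3 has O6 as its doubly bonded oxygen and carries a methoxy group. What do you end with? The product, `CO[c:3]1[n:7][n:9][c:8](-c2cccc(Cl)c2)[o:6]1`, is a five-membered ring of O6, C3, N7, N9 and C8, and it has no formal charges. Now the bonds. C8-O6 is the one new bond, and it closes the ring. Which bond is gone? None is lost outright; each other change is one of order. Write the ring with localised double bonds: C3-O6 drops to a single bond, N7-C3 rises to a double bond, and C8-N9, triple in the reactant, is a double bond in the product.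

Electronic energies in the gas phase are used throughout; one set of geometries, optimised at B3LYP-D3(BJ)/def2-SVP, serves both levels; a reaction energy is the difference between the reactant and the product, each at its lowest located minimum. For this step the calculation gives a reaction energy of -28.2 kcal/mol at M06-2X/def2-TZVP and of -31.5 kcal/mol at ωB97M-V/def2-TZVP; that is a shift of -3.3 kcal/mol. Among the 134 steps counted for this class, the median shift is -3.3 kcal/mol and eight of ten fall between -3.6 kcal/mol and -3.1 kcal/mol; this step, one of those counted, lies inside that span. With a further step of this class in hand, the estimate of the reaction energy at ωB97M-V/def2-TZVP is the value at M06-2X/def2-TZVP less 3.3 kcal/mol, with a margin of 0.3 kcal/mol, as far as that span reaches from the median; the margin is on the shift between the two levels alone, not on how accurate either level is. On this step -28.2 kcal/mol less 3.3 kcal/mol gives -31.5 kcal/mol, which is the value computed at ωB97M-V/def2-TZVP to the tenth.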